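`C[S@:8](=[O:7])[S:9][CH2:5]c1cccc(C#N)c1>>C[S:8][OH:7].N#Cc1cccc([CH:5]=[S:9])c1`

`C[S@:8](=[O:7])[S:9][CH2:5]c1ccccc1>>C[S:8][OH:7].c1ccc([CH:5]=[S:9])cc1`

The two reactions shown share their class: either one, taken from left to right as drawn, is a syn elimination of a thiosulfinate over five centres, giving a thiocarbonyl compound and a sulfenic acid.

The 3-cyanophenyl member and the phenyl member both have one molecule on the left-hand side and two on the right-hand side, and the named atoms are the same in each. On the left, S8 bears a methyl group, is double-bonded to O7 and is joined to S9; S9 is joined to C5, and C5 bears H5, one further hydrogen and an aromatic ring. On the right stand a sulfenic acid, identical for both members, with the chain of methyl group, S8, O7 and H5, and a thiocarbonyl compound built on C5 and S9. The right-hand side has a new H5-O7 bond. H5-C5 and S9-S8 are gone. C5-S9 rises to a double bond, and S8-O7 drops to a single bond. The two members differ in the ring on C5. In the phenyl member it is an unsubstituted phenyl group; in the 3-cyanophenyl member a cyano group stands on the ring, two ring bonds from the ring carbon joined to C5. On each side the ring sits directly on C5, an atom whose bonds change, and the cyano group stands further off; on the right it belongs to the thiocarbonyl compound.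

Both reaction energies are defined alike: the difference between the separate, relaxed molecules of the two sides, with the left-hand side subtracted; lower means further towards the negative; at 1.0 kcal/mol or less apart, two reaction energies are too close to call; what is compared throughout is the electronic reaction energy in the gas phase; reactants and products keep the structures optimised at B3LYP-D3(BJ)/def2-SVP, at whichever level their energy is computed. At B3LYP/def2-SVP the reaction energy of the 3-cyanophenyl member is 5.8 kcal/mol and that of the phenyl member 4.3 kcal/mol: a difference of 1.5 kcal/mol, and the phenyl member lies lower. Taken at B3LYP-D3(BJ)/def2-SVP, the reaction energy is 14.2 kcal/mol in the 3-cyanophenyl member's case and 12.6 kcal/mol in the phenyl member's, so that the phenyl member lies 1.6 kcal/mol lower. The difference, the phenyl member's reaction energy less the 3-cyanophenyl member's, is itself a reaction energy: that of a formal exchange, the phenyl member's reaction run forwards and the 3-cyanophenyl member's run backwards. The 3-cyanophenyl member's reaction energy shifts by +8.4 kcal/mol between B3LYP/def2-SVP and B3LYP-D3(BJ)/def2-SVP; the phenyl member's shifts by +8.3 kcal/mol; the difference between the two changes by 0.1 kcal/mol, from -1.5 kcal/mol to -1.6 kcal/mol. From 64 reactions of this class 82 pairs were formed and counted: by size, reaction energies shift by 7.0 kcal/mol in the median and differences change by 0.5 kcal/mol; eight in ten differences change by no more than 1.0 kcal/mol; for the 66 pairs that can be ranked at B3LYP/def2-SVP, the ranking at B3LYP-D3(BJ)/def2-SVP is the same in 62, reversed in none and too close to call in 4; this pair was itself counted for the class. If a pair is a new one of this class, take the difference as it stands at B3LYP/def2-SVP and use that value at B3LYP-D3(BJ)/def2-SVP: eight pairs out of ten stay within 1.0 kcal/mol; of the 66 ranked pairs the ranking survives in 62; one reaction energy alone shifts by 7.0 kcal/mol in the median, at least double the 0.5 kcal/mol of a difference; the counts compare one setting with the other and give no verdict on either level. Held against that rule, this pair's difference changes by 0.1 kcal/mol, within the rule's 1.0 kcal/mol; at B3LYP/def2-SVP as at B3LYP-D3(BJ)/def2-SVP, the lower reaction energy belongs to the phenyl member.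

How often such an estimate holds was counted on some computed cases of the class; for further cases it may hold less often.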